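At the saddle point of this step, how much of the bond to bromine is left, and how much of the new bond to oxygen stands?

The step as drawn is `C1(C[C@H](N(c2ccccc2)N=1)c1ccc(cc1)Cl)c1n[c:9](on1)[O-:3].C[CH2:4][Br:1]>>c1ccc(cc1)N1[C@H](c2ccc(cc2)Cl)CC(=N1)c1no[c:9](n1)[O:3][CH2:4]C.[Br-:1]`.

The change drawn is an SN2 attack on an alkyl halide by an aryloxide.

Which bonds have to change? O3-C4 forms and C4-Br1 breaks. On the product side, bromide is a separate ion and O3 is bonded to both C4 and C9.

What sits around the reacting atoms? The substrate holds O3, which carries the formal negative charge and is joined to C9. That carbon belongs to a five-membered ring and has one ring oxygen and one ring nitrogen as neighbours. Another carbon of that ring carries a second five-membered ring, which bears a phenyl group and a chlorophenyl group. The bromoethane holds C4, which bears a methyl group, two hydrogens and Br1.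

How long are the two bonds in the pictures on either side? The computation gives C4-Br1 of length 1.98 Å in the path's first minimum and an O3-C4 distance of 1.48 Å at the path's product end.

And between those two pictures? The transition state shows O3-C4 of length 1.94 Å and C4-Br1 at 2.58 Å in the transition state.

How do those distances read as bonding? Here, GFN2-xTB gave charges and Wiberg bond orders. The optimised saddle point carries an O3-C4 bond order of 0.37 at the saddle point and a C4-Br1 bond order of 0.45.

What of the bond from O3 to its ring carbon, drawn single on both sides? Computed, the structure has an O3-C9 bond order of 1.39.

Which partner hands over charge? The substrate has given up charge at the transition state, and the bromoethane has taken up charge at the saddle point.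

How high is the climb? Barriers count from the two partners' complex, as gas-phase electronic energy, unless noted. Both energies and geometries stem from the neural network potential OrbMol v2. In the calculation this step has a barrier of 19.7 kcal/mol. One initial conformer lies behind the barrier. The potential aims to copy ωB97M-V in def2-TZVPD.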